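`CC[C@@:7]1(c2cccc(C#N)c2)[CH2:3][C:1](=O)[O:6]1`

An ethyl group and a cyanophenyl ring, its cyano group meta to the ring's bond to C7, sit on C7 in the reaction `CC[C@@:7]1(c2cccc(C#N)c2)[CH2:3][C:1](=O)[O:6]1>>CC[C:7](c1cccc(C#N)c1)=[CH2:3].O=[C:1]=[O:6]`. As drawn, from left to right, this step is a loss of carbon dioxide from a beta-lactone ([2+2] cycloreversion to an alkene).

What is the molecule on the left? It holds a four-membered ring of three carbons and one oxygen. The ring runs from C7 through the methylene carbon C3 to the carbonyl carbon C1, and O6 closes it back to C7. C7 is drawn with a defined configuration.

What stands on the right? There are two molecules. One is an alkene with C3 as its methylene end and C7 as its substituted end. The other is carbon dioxide, in which C1 bears O6 and the former carbonyl oxygen.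

Which bonds are gone? Two bonds break, C3-C1 and C7-O6, and they lie opposite each other in the ring. Each of the two product molecules takes one remaining edge of that ring: C3 stays joined to C7, and C1 to O6.

Which bonds are new? In the drawing no pair of atoms becomes bonded that was unbonded on the left. C3-C7 rises to a double bond. O6-C1 rises to a double bond.

What becomes of the configuration at C7? The drawn stereocentre is gone on the right, where C7 is an alkene carbon.

Throughout this class one molecule becomes two; a reaction energy here is the product side's energy less the reactant side's, taken between the separate, relaxed molecules of the two sides; energies, geometries and harmonic frequencies alike come from B3LYP-D3(BJ)/def2-SVP, gas phase.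

The electronic reaction energy of this step, -7.8 kcal/mol, becomes -10.2 kcal/mol with zero-point energy: the correction amounts to -2.4 kcal/mol.

The correction is a change in zero-point energy, the energy that every vibration keeps even at absolute zero: where one molecule splits, some of its vibrations turn into translation and rotation of the two parts, which takes from the product side's zero-point energy.

Leaving the class aside and counting all 8,144 computed steps in which one molecule becomes two, none larger than 24 non-hydrogen atoms, the corrections have their median at -3.8 kcal/mol; -5.0 kcal/mol to -2.4 kcal/mol holds four in five; so a step of no known class is estimated by its electronic reaction energy less 3.8 kcal/mol, with 1.4 kcal/mol as the margin.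

For the 172 steps counted in this class alone the correction has a median of -2.6 kcal/mol and spans -3.2 kcal/mol to -2.3 kcal/mol in four cases of five; this step lies inside that range.

To estimate the reaction energy with zero-point energy of a further step of this class, take 2.6 kcal/mol off its electronic reaction energy and allow 0.6 kcal/mol, that range's farthest reach from its median; it is the correction's spread that the margin measures: how accurate the reaction energy is at this level is another matter.

Worked on this step, the rule by the count of molecules gives -11.6 kcal/mol; computed: -10.2 kcal/mol; 1.4 kcal/mol apart, inside the count's margin of 1.4 kcal/mol.

The class's rule yields -7.8 kcal/mol less 2.6 kcal/mol, that is -10.4 kcal/mol, and leaves 0.2 kcal/mol to the computed -10.2 kcal/mol: inside the class's margin of 0.6 kcal/mol; here the class's rule comes nearer.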